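The case under discussion is the rearrangement `[H]/N=[C:3](/C[N:5]=[O:2])[NH2:9]>>[H]/N=[C:3]1/C[N:5]([NH2:9])[O:2]1`, in which an open-chain nitroso amidine is set against a four-membered ring. How high is the barrier, and what are the lengths of N9-N5, C3-O2 and C3-N9 at the transition state? Energies are given in electronic energy at B3LYP-D3/TZVP in the gas phase, unless something else is named, and a barrier is counted from the reactant as the data set optimised it on its own. The saddle point and the energies, at B3LYP-D3/TZVP, come from the RGD1 data set, which assigned the saddle point to this reaction with a trained classifier and reports no path followed from it at a DFT level; ours, on the data set's geometries, are the bond orders and charges, at B3LYP-D3(BJ)/def2-SVP.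

The solution begins with the drawn structures. In the reactant, C3 carries an imine nitrogen, the amino group N9 and a methylene carbon; that methylene carbon is bonded to N5, and N5 is doubly bonded to O2. In the product, C3, the methylene carbon, N5 and O2 make up a ring of four atoms, and the amino group stands on N5. Setting the two pictures side by side gives the list of changes. C3-O2 forms, which closes the ring. N9-N5 forms as well. C3-N9 breaks. N5-O2 drops to a single bond. The imine and the methylene group are drawn alike on both sides.

What kind of transition state does this list imply? The reacting atoms N9, N5, O2 and C3 are joined in a ring of four atoms at the saddle point, so the amino group moves from C3 to N5 and the oxygen gains a bond to C3 within one structure.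

Where do the three bonds stand in that structure? For the geometry the calculation gives lengths of 1.53 Å for N9-N5 and 2.19 Å for C3-O2 and 1.87 Å for C3-N9 at the transition state.

Distances alone do not say what share of its change each bond has made, and that is the next question. Here by bond order is meant the Wiberg bond order in the IAO basis, by charge the IAO charge, at B3LYP-D3(BJ)/def2-SVP on the data set's geometries. At the saddle point the calculation gives a bond order of 0.90 for N9-N5 at the transition state, a bond order of 0.27 for C3-O2 and a bond order of 0.51 for C3-N9. As shares of the change between reactant and product: N9-N5 has made 85% of its change in bond order, and C3-N9 has made 57% of its change in bond order. For the ring-closing bond, C3-O2 has made 25% of its change in bond order. What has become of the nitroso double bond? The calculation gives a bond order of 1.09 for N5-O2. Averaging places the saddle point between the two sides: the three forming and breaking bonds have made 56% of their change in bond order on average, and the transition state is central.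

How high does this four-membered arrangement lie? The calculation gives a barrier of 77.4 kcal/mol in electronic energy at B3LYP-D3/TZVP in the gas phase (above the reactant as the data set optimised it on its own). How do the two sides compare in energy? The result is a reaction energy of 16.3 kcal/mol in electronic energy at B3LYP-D3/TZVP in the gas phase (between the molecules of the two sides, each as the data set optimised it on its own). For the way back, ring opening with return of the amino group to C3, the calculation gives a 61.2 kcal/mol reverse barrier in electronic energy at B3LYP-D3/TZVP in the gas phase (above the product as the data set optimised it on its own).

In short: a barrier of 77.4 kcal/mol in electronic energy at B3LYP-D3/TZVP in the gas phase (above the reactant as the data set optimised it on its own); N9-N5 at 1.53 Å and C3-O2 at 2.19 Å and C3-N9 at 1.87 Å at the transition state.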